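A student asks which bonds change in this step: `CC1(C)C[C:5](=[O:1])c2ccc(OCCNC3CCCC3)cc2O1.[RuH:6]<-1<-2<-3<-4<-5<-6(<-[cH]7[cH]1[cH]5[cH]2[cH]3[cH]74)[N](S(C)(=O)=O)CC[NH2:3]6>>CC1(C)C[C@@H:5]([OH:1])c2ccc(OCCNC3CCCC3)cc2O1.[Ru:6]<-1<-2<-3<-4<-56(<-[cH]7[cH]1[cH]5[cH]4[cH]2[cH]73)[NH:3]CC[N]6S(=O)(C)=O`. As the drawing has it, C5-H6 and O1-H3 form while Ru6-H6 and N3-H3 break. The step is the reduction of a carbonyl group by a ruthenium hydride and the amine bound beside it. An arrow in the drawing marks a ligand atom that lends electrons to the metal, and neighbouring carbons with arrows are held side-on as one unit. At the start Ru6 holds benzene and a mesylated ethylenediamine. Ru6 also carries the hydride H6, and N3, the amine nitrogen on that same metal, carries the proton H3. The carbonyl group C5-O1 sits in a six-membered ring fused to an aryl ring, and that aryl ring bears an ether side chain ending in a cyclopentylamine. The origin of both energies and geometries is the neural network potential OrbMol v2. The two molecules make up one complex at the start and at the end.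

The forecaster was given the drawing, the kind of step, the method and a note on the starting form, but no number. The forecaster judged the ketone at C5 a poor hydride acceptor, because its carbonyl was conjugated with an aryl ring carrying donating ether oxygens ortho and para to it, and reduction gave up that conjugation. It reasoned that the mesyl group pulled electron density through the sulfonamide nitrogen, leaving H6 somewhat less hydridic and H3 more acidic, which promised a good hydrogen bond from N3-H3 to O1. It judged benzene a weak donor that gave the hydride little push, yet left the metal electrophilic enough to help the unsaturated amido product. It expected a concerted but asynchronous outer-sphere step, with the hydride moving first from Ru6 to C5 and H3 staying largely on N3 until after the saddle. It reasoned that an uphill step put the saddle somewhat late, with Ru6-H6 moderately stretched. Counting from a hydrogen-bonded start, it judged the final form uphill, as the lost conjugation outweighed the hydrogen bonding kept there.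

How far has the hydride travelled? The hydride still bridges metal and carbon at the saddle point, nearer to carbon, while the proton is on the move. C5-H6 is 1.22 Å in the transition structure, and Ru6-H6 comes to 1.96 Å at the saddle. The guess for C5-H6 at the transition state, 1.50 Å, lay 0.28 Å too long, and the guess for Ru6-H6 in the transition state, 1.74 Å, was 0.22 Å too short. And the proton? N3-H3 is 1.16 Å at the saddle, and O1-H3 is 1.35 Å in the transition state. What of the atoms that hold these hydrogens? Ru6-N3 is 2.09 Å at the saddle point, and at the transition state O1-C5 comes to 1.32 Å. And the angles along each transfer? At the transition state the angle Ru6-H6-C5 comes to 153°, and the angle N3-H3-O1 measures 168° in the transition structure. No bond lengths are given for the start and the end, as too few were checked. A stop on the way, at an ion pair in which only the hydride has moved, is not ruled out by this method, and it would mean a second saddle point.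

OrbMol v2 imitates ωB97M-V/def2-TZVPD, and a small network taught at that level on like steps corrected its electronic energies. Zero-point energy is not part of the electronic energies, while a hydrogen moves in this step. The measure is gas-phase electronic energy, from the starting form. How tall is the step? The calculation gives a climb of 25.2 kcal/mol to the saddle point. One conformer and arrangement of the partners was followed, and a lower one is not ruled out. The forecast of 9.0 kcal/mol for the barrier proved 16.2 kcal/mol too low. And where does the step finish? Counted from the start, the final form is 13.4 kcal/mol higher. On end minus start the forecaster named 5.0 kcal/mol, which is 8.4 kcal/mol too low.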